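In `C=C[N:4]=[N+:9]=[N-:2].Brc1ccc([C:6]#[CH:7])cc1>>C=C[n:4]1[n:9][n:2][c:6](-c2ccc(Br)cc2)[cH:7]1`, a vinyl group sits on N4, one end of the azide chain, and a para-bromophenyl group sits on C6, one carbon of the alkyne triple bond, while C7, the other carbon of that bond, carries a hydrogen atom.

As drawn, from left to right, this step is a 1,3-dipolar cycloaddition of an azide to an alkyne.

The left side holds two molecules. The first, `C=C[N:4]=[N+:9]=[N-:2]`, is vinyl azide, a chain of three nitrogen atoms, N4, N9 and N2, drawn with a formal positive charge on the inner atom N9 and a formal negative charge on the terminal atom N2. The second, `[CH:7]#[C:6]c1ccc(Br)cc1`, is a terminal alkyne, para-bromophenylacetylene. The right side holds one molecule, `C=C[n:4]1[cH:7][c:6](-c2ccc(Br)cc2)[n:2][n:9]1`, a triazole whose five-membered ring is made up of N4, N9, N2, C6 and C7, and which is drawn with formal charges on none of its atoms. Two bonds form: N4-C7 joins the vinyl-bearing nitrogen to the hydrogen-bearing carbon, and N2-C6 joins the terminal nitrogen to the aryl-bearing carbon. The triple bond between C6 and C7 is gone from the right side, where C7-C6 is a ring bond, and the drawn double bond N9-N2 is a ring bond there as well. In the new ring, the vinyl-bearing N4 and the aryl-bearing C6 are linked through C7.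

The geometries, the harmonic frequencies and the energies all come from one level, B3LYP-D3(BJ)/def2-SVP in the gas phase; for both reaction energies the reactant side's energy is taken off the product side's: a difference between the separate, relaxed molecules of the two sides; throughout this class two molecules become one; 298.15 K, every species an ideal gas at 1 atm. This step's reaction energy: -73.0 kcal/mol in electronic energy, -55.6 kcal/mol in free energy; the correction is +17.4 kcal/mol. +13.9 kcal/mol is the entropy term by itself: two freely moving molecules have become one, which trades translation and rotation for vibration; zero-point energy and thermal enthalpy make up the other +3.5 kcal/mol of the correction. Over 22,021 computed steps of every class in which two molecules become one (up to 28 non-hydrogen atoms), the median of the corrections is +18.1 kcal/mol and four in five fall between +16.1 kcal/mol and +19.7 kcal/mol; for a similar step of a class not counted here: add 18.1 kcal/mol to its electronic reaction energy; margin 2.0 kcal/mol. The margin is too narrow for some kinds of joining, though, whose correction is only about 15 kcal/mol. In this one class 427 steps are counted: median correction +18.3 kcal/mol, four fifths of them between +16.9 kcal/mol and +19.8 kcal/mol; this step's own correction lies inside that range. The finer rule puts the reaction energy in free energy of a further step of the class at its electronic reaction energy plus 18.3 kcal/mol, margin 1.5 kcal/mol (how far that range reaches from its median); neither margin says how accurate a reaction energy is at this level: each measures the spread of the correction. This step by the coarser rule: -54.9 kcal/mol, against -55.6 kcal/mol from the calculation, a gap of 0.7 kcal/mol, inside that rule's margin of 2.0 kcal/mol. With the class's median instead, -73.0 kcal/mol plus 18.3 kcal/mol makes -54.7 kcal/mol, 0.9 kcal/mol away from the computed -55.6 kcal/mol, inside the class's margin of 1.5 kcal/mol; the nearer estimate is the coarser one.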